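`CC/[CH:8]=[N+:7](/C)[O-:1].NC(=O)[CH:4]=[CH2:3]>>CC[C@H:8]1[N:7](C)[O:1][CH2:3][C@H:4]1C(N)=O`

`C=C/[CH:8]=[N+:7](/C)[O-:1].NC(=O)[CH:4]=[CH2:3]>>C=C[C@H:8]1[N:7](C)[O:1][CH2:3][C@H:4]1C(N)=O`

As drawn, from left to right, either reaction is a 1,3-dipolar cycloaddition of a nitrone to an alkene.

Both the ethyl member and the vinyl member use the same alkene, acrylamide, with the carbamoyl group on C4 and a bare methylene end at C3. Both also use a nitrone with the same core: C8 doubly bonded to N7, N7 carrying a methyl group and a formal positive charge, and O1 on N7 with a formal negative charge. The bond changes are also the same in each. C8-C4 forms and O1-C3 forms, joining the two molecules at both ends of the three-atom unit C8, N7, O1. C8-N7 drops to a single bond and C4-C3 drops to a single bond; no bond breaks as drawn, and no atom is lost. One group differs, and it sits directly on C8, an atom that takes on one of the new bonds: the ethyl member has a saturated two-carbon chain there, the vinyl member a two-carbon chain with its own carbon-carbon double bond, which stays untouched in the product. Each product is an isoxazolidine, a neutral five-membered ring of O1, N7, C8, C4 and C3, with the carbamoyl group on C4, the varied group on C8 and the methyl group on N7.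

The geometries come from the gas phase for both media; two barriers that lie 1.0 kcal/mol or less apart count as too close to call; electronic energy and the level B3LYP-D3(BJ)/def2-SVP hold for every barrier here; both members' barriers are counted from the separated molecules. Each member's transition state is the exo one; the endo paths are not compared here.

In the gas phase one finds a barrier of 7.1 kcal/mol for the ethyl member and of 9.0 kcal/mol for the vinyl member; the ethyl member's is the lower by 1.9 kcal/mol.

The ethyl member comes to a barrier of 9.0 kcal/mol in a conductor-like polarizable continuum model of toluene, the vinyl member to one of 10.7 kcal/mol; the ethyl member's is the lower by 1.7 kcal/mol.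

From the gas phase to the conductor-like model of toluene the ethyl member's barrier moves by +1.9 kcal/mol and the vinyl member's by +1.7 kcal/mol; the gap, the vinyl member's barrier less the ethyl member's, goes from +1.9 kcal/mol to +1.7 kcal/mol: a move of 0.2 kcal/mol.

Over 161 counted pairs, made of 208 reactions of this class, by size, the median move is 1.5 kcal/mol for a barrier and 0.2 kcal/mol for a gap, and eight gaps of ten move by 0.5 kcal/mol or less; where the gap is called in the gas phase, in 97 pairs, the order holds in the conductor-like model of toluene in 87, turns in none and is too close to call in 10; this pair is one of those counted.

With a further pair of the class in view, take the gap in the gas phase as the estimate of the gap in the conductor-like model of toluene, usually to within 0.5 kcal/mol; against a gap's 0.2 kcal/mol, a barrier's own median move is 1.5 kcal/mol: twice as much or more; the 0.5 kcal/mol comes from the spread of the gaps' moves and holds nothing of the error of the continuum model.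

This pair's gap moves by 0.2 kcal/mol, within the 0.5 kcal/mol that eight of ten keep; the order of the two holds, with the ethyl member the lower in the gas phase as in the conductor-like model of toluene.

How often such an estimate holds was counted on some computed cases of the class; for further cases it may hold less often.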